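How much of a push does this step need: `COC(OC)[C:2]#[N+:5][N-:3]/[C:8](C)=[N:7]/C1CC1>>COC(OC)[c:2]1[n:5][n:3][c:8](C)[n:7]1C1CC1`? The step drawn here, read from left to right, is a ring closure of an N-imidoyl nitrile imine to a 4H-1,2,4-triazole.

Walk along the chain from the left. C2 carries the dimethoxymethyl group and is triple-bonded to N5, which bears the formal plus charge. N5 is joined to N3, which bears the formal minus charge. N3 is joined to C8, a carbon with a methyl group, and C8 is double-bonded to N7, the nitrogen that carries the cyclopropyl group. The product has a five-membered ring made of three nitrogens and two carbons.

The bookkeeping is short. One bond is new, C2-N7, and no bond breaks. The rest is a reshuffling of electrons along the chain: C8-N7 drops to a single bond, N3-C8 rises to a double bond, and C2-N5 drops to a double bond.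

That leaves several things open. How close do the two chain ends have to come at the top of the climb? How much of the new bond exists there, and how far have the three reshuffled bonds moved? Does charge pass from one end of the new bond to the other? How high is the climb, and where does the step end?

Start with the geometry. The computed structure has a C2-N7 distance of 2.47 Å at the transition state, then a C2-N7 distance of 1.39 Å at the product end of the path. Bond orders are Wiberg bond orders in the IAO basis and charges are IAO charges, at B3LYP-D3(BJ)/def2-SVP. The new bond appears as C2-N7 with a bond order of 0.19 at the transition state, and C2-N7 stands at 11% of its change in bond order. For the reshuffled bonds the calculation places N3-C8 with a bond order of 1.11, C2-N5 with a bond order of 2.19 and C8-N7 with a bond order of 1.72. This is an early transition state.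

Now the charge question, taking each end of the new bond in turn. The carbon end has -0.01 e on C2 at the reactant end of the path, then 0.05 e on C2 at the transition state. The nitrogen end has -0.35 e on N7 at the reactant end of the path, then -0.32 e on N7 at the transition state.

Next comes the energy. The setting, unless another is named: electronic energy with zero-point energy, ωB97M-V/def2-TZVP//B3LYP-D3(BJ)/def2-SVP, the gas phase, with a barrier measured from the reactant at its lowest located minimum. The calculation gives a barrier of 3.9 kcal/mol at ωB97M-V/def2-TZVP//B3LYP-D3(BJ)/def2-SVP in the gas phase, in electronic energy with zero-point energy, above the reactant at its lowest located minimum. What does a polar surrounding do to the climb? The barrier, counted from the reactant at its lowest located minimum, moves by 0.4 kcal/mol on the way from the gas phase into the SMD (solvation model based on density) continuum model of acetonitrile, at B3LYP-D3(BJ)/def2-SVP, in electronic energy: the two values count as about the same. As for where the ring ends up, the step closes with a reaction energy of -64.7 kcal/mol at ωB97M-V/def2-TZVP//B3LYP-D3(BJ)/def2-SVP in the gas phase, in electronic energy with zero-point energy, between the reactant and the product, each at its lowest located minimum.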